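The forecaster pictured a single four-centre exchange on seeing the two reactants, `C=[CH2:2]` and `C[C:1]([NH2:7])=O`. The drawn structures set the frame. In the reactants H2 is bonded to C2 of the alkene, and N7 is bonded to the carbonyl carbon C1 of the amide. In the products, `C[CH:1]=O` and `C=[CH:2][NH2:7]`, the former H2 sits on C1 and the amino group sits on C2. Four bonds change between the two sides: C1-H2 forms, N7-C2 forms, C2-H2 breaks and C1-N7 breaks. The reacting atoms C1, H2, C2 and N7 make up a ring of four atoms at the transition state. The carbonyl oxygen, the methyl group on C1 and the second alkene carbon keep their drawn bonds on both sides.

The forecaster reasoned that an exchange of this kind through so small a ring would be costly. It reasoned that the hydrogen on the alkene carbon is strongly bound and that its bond carries no polarisation to help the transfer. The forecaster argued that the amide nitrogen would have to give up its conjugation with the carbonyl group when it leaves the carbonyl carbon. The nitrogen lone pair was expected to meet an alkene carbon with no electrophilic activation, and the overlap around the ring was expected to be poor. The barrier should therefore be very high, in the forecaster's view. The forecaster judged that in a cyclic exchange all four bonds should be roughly equally made and unmade at the saddle point, so it expected a central transition state. The breaking bond to hydrogen was expected to be clearly stretched, and the new bond from nitrogen to carbon should stand well short of a single bond.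

Geometry comes next. At the saddle point the calculation gives 1.67 Å for C1-H2 and 1.51 Å for N7-C2 and 1.28 Å for C2-H2 and 1.63 Å for C1-N7 at the transition state. For what follows, by bond order is meant the Wiberg bond order in the IAO basis, by charge the IAO charge, at B3LYP-D3(BJ)/def2-SVP on the data set's geometries. The two forming bonds differ: the bond order of C1-H2 at the transition state, 0.23, is smaller than that of N7-C2, 0.89. For the two breaking bonds, the bond order of C1-N7 at the transition state, 0.69, is larger than that of C2-H2, 0.59. On how far each forming bond has come: N7-C2 has made 76% of its change in bond order at the transition state, and C1-H2 has made 26% of its change in bond order. The forecaster had guessed that the bonds would be roughly equally made and unmade, but they are less evenly advanced than that. Over the whole ring, on average the four forming and breaking bonds stand at 46% of their change in bond order, and the calculation gives a synchronicity of 0.78 at the transition state.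

The question of height needs a convention: unless something else is named, an energy here is an electronic energy at B3LYP-D3/TZVP in the gas phase, and a barrier is counted from the separate reactants, each as the data set optimised it on its own. The energies are the RGD1 data set's own, at B3LYP-D3/TZVP; the set assigned the saddle point to this reaction with a trained classifier and reports no path followed from it at a DFT level; bond orders and charges are ours, at B3LYP-D3(BJ)/def2-SVP on the data set's geometries. For the forward direction the calculation gives a barrier of 81.4 kcal/mol in electronic energy at B3LYP-D3/TZVP in the gas phase (above the separate reactants, each as the data set optimised it on its own). Between the two sides it gives a 17.3 kcal/mol reaction energy in electronic energy at B3LYP-D3/TZVP in the gas phase (between the molecules of the two sides, each as the data set optimised it on its own). For the way back it gives a reverse barrier of 64.1 kcal/mol in electronic energy at B3LYP-D3/TZVP in the gas phase (above the separate products, each as the data set optimised it on its own).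

On the barrier: the blind forecast of 78.0 kcal/mol for the barrier in electronic energy at B3LYP-D3/TZVP in the gas phase (above the separate reactants, each as the data set optimised it on its own) came out 3.4 kcal/mol too low. On the position of the saddle point: the blind forecast that the transition state would be central holds: the saddle point is central. On the bond from nitrogen to the alkene carbon: the blind forecast of 1.85 Å for N7-C2 at the transition state came out 0.34 Å too long. On the bond from the alkene carbon to hydrogen: the forecast of 1.42 Å for C2-H2 came out 0.14 Å too long, which counts as a hit.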